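I begin with the drawing: `n1([C@H]2CCN(C2)CC)cc(c2cccnc12)S(c1[c:8]([Cl:7])nc2n1ccs2)(=O)=O.[NH:1]1CCCC1>>N1(CC)CC[C@@H](C1)n1cc(S(c2[c:8](nc3sccn32)[NH+:1]2CCCC2)(=O)=O)c2cccnc21.[Cl-:7]`. C8 is a ring carbon and it carries Cl7. One ring neighbour of C8 is a nitrogen. The other ring neighbour carries the sulfonyl group, and that group ties the fused ring system to the rest of the substrate. N1 sits in the pyrrolidine, with one hydrogen and a carbon on each side. In the product N1 is bonded to C8, keeps its hydrogen and bears a positive formal charge. Chloride stands apart as an anion. So C8-N1 forms and C8-Cl7 breaks. I note those two bonds and move on.

As drawn, the step is an attack of a neutral amine on a chlorine-bearing heteroaryl carbon.

Three questions are open. How high is the barrier of this step? Does that height stay put when I change the kind of energy? Does it stay put when I change the zero of the count?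

Now for energies: the measure is gas-phase electronic energy, from the separated molecules, except where stated. Energies and coordinates come from OrbMol v2, a neural network potential.

I take the plainest number for the saddle point. In the calculation this step has a barrier that comes to 14.9 kcal/mol in electronic energy above the separated molecules. The path started from a single initial conformer.

That settles the first question for one setting only. I turn to the kind of energy and go directly to what I have beside the bare electronic value. On the scale of free energy (Grimme's treatment of low modes, 298 K, 1 atm), the barrier counted from the separate molecules stands 14.4 kcal/mol higher than in electronic energy. The step now carries a barrier that comes to 29.3 kcal/mol in free energy above the isolated molecules. The treatment of low modes after Grimme gives each vibration an entropy between that of a harmonic oscillator and that of a free rotor, the closer to the rotor the softer the vibration, while zero-point energy and enthalpy stay harmonic.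

Next question: where does the count begin? Two partners offer two zeros, apart or gathered in one structure. I put the gap down plainly. From the complex of the two partners the electronic barrier is 9.5 kcal/mol higher than from the separate molecules. The same saddle point then carries a barrier that comes to 24.4 kcal/mol in electronic energy above the partners' complex. In free energy it carries a barrier that comes to 25.1 kcal/mol in free energy above the complex of the two partners.

One thing remains: where does the step go? The step has a reaction energy of -15.8 kcal/mol in electronic energy between the two end minima, the products staying together as an ion pair (the zero here is the complex, not the isolated molecules). The potential mimics ωB97M-V with def2-TZVPD. To match DFT on like steps, the energy of the saddle point was lowered by three tenths of a kcal/mol.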